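Let us draw the whole step on the board, `CC[N:6]=[C:5]=[N:9]CC.C[C:10](=[O:2])[OH:4]>>CC[NH:6]/[C:5](=[N:9]/CC)[O:2][C:10](C)=[O:4]`: N6-H4 forms, C5-O2 forms, and O4-H4 breaks, with H4 passing from O4 to N6. Around these three, N6-C5 drops to a single bond, O2-C10 drops to a single bond, and C10-O4 rises to a double bond.

Now we make one change and touch nothing else. The ethyl groups of `CC[N:6]=[C:5]=[N:9]CC` give way to the cyano groups of `N#C[N:6]=[C:5]=[N:9]C#N`. The group we are watching stands on N6, an atom that gains a bond, and it stands next to C5, the atom that takes up O2. Two questions go on the board. How high is the barrier in each member? And how far has each of the three bonds come at each transition state?

For the energies, what follows is electronic energy at ωB97M-V/def2-TZVP on geometries from B3LYP-D3(BJ)/def2-SVP in the gas phase wherever nothing else is named, with each barrier counted from the complex of the two partners. In the calculation, going from the cyano member to the ethyl member raises the barrier in electronic energy above the complex of the two partners at ωB97M-V/def2-TZVP//B3LYP-D3(BJ)/def2-SVP in the gas phase by 4.9 kcal/mol, from 12.6 kcal/mol to 17.5 kcal/mol.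

Now we go to the transition states, and we begin at N6, where the group sits. How long is N6-H4 in each member? N6-H4 at the transition state of the cyano member, 1.70 Å, is longer than that bond at the transition state of the ethyl member, 1.15 Å. Then we turn to O4-H4, the bond that H4 leaves. O4-H4 at the transition state of the ethyl member, 1.38 Å, is longer than that bond at the transition state of the cyano member, 1.01 Å.

For how far each bond has come, the bond orders are of Wiberg's kind, in the IAO basis, at B3LYP-D3(BJ)/def2-SVP. Inside the ethyl member we set the two bonds to H4 side by side. At the transition state of the ethyl member, O4-H4 and N6-H4 are about equally far along. What about the three bonds as a set? The mean share of their change in bond order that the three forming and breaking bonds have made at the transition state of the cyano member, 19%, is smaller than that at the transition state of the ethyl member, 50%. Where does each transition state stand on the path? The transition state of the cyano member is early, and the transition state of the ethyl member is central. How evenly do the bonds change? The two saddle points show a synchronicity of 0.74 at the transition state of the ethyl member and a synchronicity of 0.69 at the transition state of the cyano member. Where does the step end? The reaction energy in electronic energy between the minima at the two ends of the path at ωB97M-V/def2-TZVP//B3LYP-D3(BJ)/def2-SVP in the gas phase for the cyano member, -16.3 kcal/mol, is lower than that for the ethyl member, -7.0 kcal/mol.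

That leaves C5-O2, the new bond between the two molecules. C5-O2 at the transition state of the cyano member, 1.93 Å, is shorter than that bond at the transition state of the ethyl member, 2.10 Å. Against the bonds to H4, at the transition state of the cyano member, O4-H4 is less advanced than C5-O2, and at the transition state of the ethyl member, C5-O2 is less advanced than N6-H4.

Does the C5-O2 distance at the transition state go along with the barrier in this pair? In this pair the lower barrier in electronic energy above the complex of the two partners at ωB97M-V/def2-TZVP//B3LYP-D3(BJ)/def2-SVP in the gas phase goes with the shorter C5-O2 distance at the transition state.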